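In `C[C:6](C)=[S+:7][O-:8].Fc1cc(F)cc([C:2]#[CH:5])c1>>C[C:6]1(C)[S:7][O:8][CH:5]=[C:2]1c1cc(F)cc(F)c1`, you have two new bonds to make, C6-C2 and O8-C5. What else has to change? C6-S7 drops to a single bond, and C2-C5, a triple bond as drawn, ends up as a double bond. Now look at where the new bonds land. C6 carries the two methyl groups, C2 carries the difluorophenyl ring, and C5 carries only its hydrogen. O8 goes to that hydrogen-bearing end of the alkyne. The sulfur stays between C6 and O8, so a five-membered ring closes in the product, made of C6, S7, O8, C5 and C2.

As drawn, from left to right, this step is a 1,3-dipolar cycloaddition of a sulfine (a thiocarbonyl oxide) to an alkyne.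

The saddle point of this step, where the reacting atoms form a ring of five atoms, was located at B3LYP-D3(BJ)/def2-SVP, and the minima on both sides were optimised there as well. That is the geometry's own level. Each other level you meet today is a single point on those same geometries: M06-2X/6-31G(d), PBE0-D3(BJ)/def2-TZVP and ωB97M-V/def2-TZVP. So what do you want to ask? How far does the barrier at each of these levels lie from the one at the geometry's own level? How high is the barrier at each level? And what does the reaction energy come to?

Fix the convention now: unless something else is named, an energy here is an electronic energy at B3LYP-D3(BJ)/def2-SVP in the gas phase, and a barrier is counted from the separated molecules.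

Take the shifts ahead of the barriers, one level at a time. For the first of the three, set against B3LYP-D3(BJ)/def2-SVP, M06-2X/6-31G(d)//B3LYP-D3(BJ)/def2-SVP raises the barrier, counted from the separated molecules, by 3.3 kcal/mol, both in electronic energy in the gas phase. Two levels remain, and their names share one basis set. With the second, set against B3LYP-D3(BJ)/def2-SVP, PBE0-D3(BJ)/def2-TZVP//B3LYP-D3(BJ)/def2-SVP raises the barrier, counted from the separated molecules, by 7.4 kcal/mol, both in electronic energy in the gas phase. With the third, set against B3LYP-D3(BJ)/def2-SVP, ωB97M-V/def2-TZVP//B3LYP-D3(BJ)/def2-SVP raises the barrier, counted from the separated molecules, by 11.3 kcal/mol, both in electronic energy in the gas phase.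

What about the barriers themselves? Start from the geometry's own level and keep the same order. On the geometries optimised at B3LYP-D3(BJ)/def2-SVP, the saddle point's and those of the minima on both sides, the barrier in electronic energy above the separated molecules in the gas phase comes to 11.4 kcal/mol at B3LYP-D3(BJ)/def2-SVP, 14.8 kcal/mol at M06-2X/6-31G(d), 18.9 kcal/mol at PBE0-D3(BJ)/def2-TZVP and 22.8 kcal/mol at ωB97M-V/def2-TZVP.

Now the two ends of the step. What lies between `CC(C)=[S+][O-]` with `C#Cc1cc(F)cc(F)c1` on one side and `CC1(C)SOC=C1c1cc(F)cc(F)c1` on the other? Walk through the levels in the same order once again. The calculation yields a reaction energy in electronic energy between the separate, relaxed molecules of the two sides at B3LYP-D3(BJ)/def2-SVP in the gas phase that comes to -57.4 kcal/mol. Beside it stands a reaction energy in electronic energy between the separate, relaxed molecules of the two sides at M06-2X/6-31G(d)//B3LYP-D3(BJ)/def2-SVP in the gas phase that comes to -61.5 kcal/mol. Then comes a reaction energy in electronic energy between the separate, relaxed molecules of the two sides at PBE0-D3(BJ)/def2-TZVP//B3LYP-D3(BJ)/def2-SVP in the gas phase that comes to -47.2 kcal/mol. Last, you have a reaction energy in electronic energy between the separate, relaxed molecules of the two sides at ωB97M-V/def2-TZVP//B3LYP-D3(BJ)/def2-SVP in the gas phase that comes to -45.9 kcal/mol.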